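What can I read off this sulfilimine step from the structures alone?

Begin with the groups on the reacting atoms, and keep the whole drawing in view: `C[S@:5]([CH2:3][CH3:1])=[N:4]S(=O)(=O)c1ccc(Cl)cc1>>[CH2:1]=[CH2:3].C[S:5][NH:4]S(=O)(=O)c1ccc(Cl)cc1`. The step drawn here, read from left to right, is a syn elimination of a sulfilimine over five centres, the nitrogen taking the beta hydrogen, giving an alkene and a sulfenamide.

The left side is one molecule, `[CH3:1][CH2:3][S@@:5](C)=[N:4]S(=O)(=O)c1ccc(Cl)cc1`. Its sulfur, S5, carries a methyl group and an ethyl group and stands doubly bonded to N4. The ethyl group is attached through its methylene carbon, C3, and its end carbon, C1, is a methyl carbon whose three hydrogens include the named H1. N4 carries a sulfonyl group and no hydrogen, and that sulfonyl group ends in a benzene ring with a chlorine para to the sulfur. The drawing also gives S5 a defined configuration.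

The right side is two molecules. One is the alkene `[CH2:1]=[CH2:3]`, built from C1 and C3 with their remaining hydrogens. The other is the sulfenamide `C[S:5][NH:4]S(=O)(=O)c1ccc(Cl)cc1`, which holds every other atom, and S5 has no defined configuration in it.

Now go through the bonds. The five centres are C1, H1, N4, S5 and C3. H1-N4 is the new bond on the product side. Two bonds are gone: H1-C1 breaks, and C3-S5 breaks. C1-C3, a single bond on the left, rises to a double bond on the right. The sulfur-nitrogen bond, drawn double on the left, is drawn single on the right.

The level is B3LYP-D3(BJ)/def2-SVP in the gas phase, for geometries and harmonic frequencies too; throughout this class one molecule becomes two; a reaction energy here is the product side's energy less the reactant side's, taken between the separate, relaxed molecules of the two sides; each species counts as an ideal gas at 1 atm, 298.15 K. This step has an electronic reaction energy of 0.8 kcal/mol; in free energy it stands at -13.0 kcal/mol: a correction of -13.8 kcal/mol. The entropy term alone comes to -11.6 kcal/mol: two molecules move and turn freely where one did, and what was vibration is now free motion; beside the entropy term stands -2.2 kcal/mol of zero-point energy and thermal enthalpy. Over all 8,144 computed steps in which one molecule becomes two, whatever their class, none larger than 24 non-hydrogen atoms, the median correction is -15.1 kcal/mol, four in five from -17.1 kcal/mol to -13.3 kcal/mol; without a class to go by, the estimate is the electronic reaction energy less 15.1 kcal/mol, give or take 2.0 kcal/mol. That margin comes from the steps counted, most of which lose a small molecule, and does not hold for every class: many steps that split a molecule take off about 18 kcal/mol. -14.2 kcal/mol is the median correction of 39 counted steps of this one class; four in five of them lie from -15.4 kcal/mol to -13.5 kcal/mol; the step told here stands inside that range. For a further step of the class: take 14.2 kcal/mol off its electronic reaction energy to obtain the one in free energy; margin 1.2 kcal/mol, that range's farthest reach from its median; what the margin covers is the correction's spread, not the error of a reaction energy. For this step the count of molecules alone leads to -14.3 kcal/mol, the calculation to -13.0 kcal/mol: a gap of 1.3 kcal/mol, inside the count's margin of 2.0 kcal/mol. By the class's rule the estimate is 0.8 kcal/mol less 14.2 kcal/mol, or -13.4 kcal/mol: a gap of 0.4 kcal/mol to the computed -13.0 kcal/mol, inside that rule's margin of 1.2 kcal/mol; here the class's rule comes nearer.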